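A: Take the two substrates as drawn, `[CH2:5]=[C:1]([CH2:2][O:6][C:8](=[CH2:3])OC)CC(C)C` and `[CH2:3]=[C:8](OC)[O:6][CH2:2][C:1](=[CH2:5])C(=O)N(C)C`. Each carries a methoxy group on C8, which also holds the methylene end C3 and O6. O6 links C8 to C2, and C2 is joined to C1, which bears the methylene end C5.

B: And what differs?

A: Only the group on C1: isobutyl in one member, dimethylcarbamoyl in the other.

B: Where does that put it relative to the reacting atoms?

A: In the drawn step, C3-C5 forms and O6-C2 breaks. C1 belongs to neither of those two bonds. It stands next to C2 and next to C5, and the varied group sits directly on it.

B: What would one expect from the structures alone?

A: The forecaster reasoned that the plain alkyl branch would stay nearly neutral. It expected C1 to become the middle of a delocalized, allyl-like array at the transition state. The forecaster argued that the amide carbonyl on C1 should stabilise that array. It thought the twisted amide would give up little conjugation from the reactant. The forecaster concluded that the dimethylcarbamoyl member would have the lower barrier. It guessed the width of the gap as well. Energies are given in electronic energy at ωB97M-V/def2-TZVP//B3LYP-D3(BJ)/def2-SVP in the gas phase, unless something else is named, and a barrier is counted from the reactant at its lowest located minimum. On the direction of the effect, the blind forecast that the dimethylcarbamoyl member would have the lower barrier holds: the barrier in electronic energy above the reactant at its lowest located minimum at ωB97M-V/def2-TZVP//B3LYP-D3(BJ)/def2-SVP in the gas phase for the dimethylcarbamoyl member, 21.8 kcal/mol, is lower than that for the isobutyl member, 26.1 kcal/mol. The blind forecast of 1.5 kcal/mol for the gap by which the dimethylcarbamoyl member would lie below the other, both barriers taken in electronic energy above the reactant at its lowest located minimum at ωB97M-V/def2-TZVP//B3LYP-D3(BJ)/def2-SVP in the gas phase, came out 2.8 kcal/mol too small.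

B: Put the two members side by side.

A: Between the two members, the barrier in electronic energy above the reactant at its lowest located minimum at ωB97M-V/def2-TZVP//B3LYP-D3(BJ)/def2-SVP in the gas phase of the isobutyl member lies 4.3 kcal/mol above that of the dimethylcarbamoyl member.

B: And at the level of the geometries?

A: The barrier in electronic energy above the reactant at its lowest located minimum at B3LYP-D3(BJ)/def2-SVP in the gas phase for the isobutyl member, 21.8 kcal/mol, is higher than that for the dimethylcarbamoyl member, 18.0 kcal/mol.

B: Now the transition states. The varied group stands next to C5, which receives the new bond. How long is C3-C5 in each member?

A: Charges are IAO charges and bond orders are Wiberg bond orders in the IAO basis, at B3LYP-D3(BJ)/def2-SVP. C3-C5 at the transition state of the dimethylcarbamoyl member, 2.28 Å, is shorter than that bond at the transition state of the isobutyl member, 2.46 Å.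

B: Then the bond at C2, the other neighbour of C1.

A: O6-C2 at the transition state of the dimethylcarbamoyl member, 1.72 Å, is shorter than that bond at the transition state of the isobutyl member, 1.86 Å.

B: How do the two bonds stand against each other inside each member?

A: At the transition state of the dimethylcarbamoyl member, O6-C2 and C3-C5 are about equally far along. At the transition state of the isobutyl member, C3-C5 is less advanced than O6-C2.

B: And the position along the path?

A: The transition state is early in both members.

B: What charge sits on the two carbons of the new bond?

A: The charge on C3 at the transition state of the dimethylcarbamoyl member, -0.35 e, and that at the transition state of the isobutyl member, -0.36 e, are about the same. The charge on C5 at the transition state of the dimethylcarbamoyl member, -0.20 e, is more positive than that at the transition state of the isobutyl member, -0.23 e.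

B: Where does the step end?

A: The reaction energy in electronic energy between the separate, relaxed molecules of the two sides at ωB97M-V/def2-TZVP//B3LYP-D3(BJ)/def2-SVP in the gas phase for the isobutyl member, -36.5 kcal/mol, is higher than that for the dimethylcarbamoyl member, -39.1 kcal/mol.

B: Does the O6-C2 distance at the transition state go along with the barrier in this pair?

A: In this pair the lower barrier in electronic energy above the reactant at its lowest located minimum at ωB97M-V/def2-TZVP//B3LYP-D3(BJ)/def2-SVP in the gas phase goes with the shorter O6-C2 distance at the transition state.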